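You start with what the drawing gives you: in `[CH2:2]=[S+:7][O-:4].CC(C)C(=O)[CH:3]=[CH2:5]>>CC(C)C(=O)[C@@H:3]1[CH2:2][S:7][O:4][CH2:5]1`, C3 carries a carbonyl group, while C2 and C5 are methylene ends with hydrogens alone.

The step drawn here, read from left to right, is a 1,3-dipolar cycloaddition of a sulfine (a thiocarbonyl oxide) to an alkene.

What do you find on the left? The sulfine is a chain of three heavy atoms: C2 is double-bonded to S7, which bears the positive charge, and S7 is joined to O4, which bears the negative charge. Its partner is a ketone, whose carbonyl carbon has an isopropyl group on one side and the alkene on the other. C3 is the alkene carbon next to that carbonyl group, with one hydrogen, and C5 is the far end of the same double bond.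

And on the right? You see a single molecule, a saturated ring of five atoms, running C3, C2, S7, O4, C5 and back to C3. Which bonds are new? C2-C3 forms and O4-C5 forms. Which are gone? As drawn, none: C2-S7 drops to a single bond, and C3-C5 drops to a single bond. S7 and O4 carry no formal charge in the product, and C3 is now a stereocentre, drawn with one definite configuration.

A reaction energy is the difference between the separate, relaxed molecules of the two sides; the geometries come from B3LYP-D3(BJ)/def2-SVP and stay the same at both levels; electronic energies in the gas phase are used throughout.

This step's reaction energy reads -37.4 kcal/mol at B3LYP/def2-SVP and -43.5 kcal/mol at B3LYP-D3(BJ)/def2-SVP; the shift is -6.1 kcal/mol.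

Within the class, over 512 counted steps, the median shift is -9.6 kcal/mol, with eight of ten between -11.6 kcal/mol and -7.4 kcal/mol; this step is among those counted and lies over that span.

As to a further step of the class, take 9.6 kcal/mol off its reaction energy at B3LYP/def2-SVP to estimate the one at B3LYP-D3(BJ)/def2-SVP, give or take 2.2 kcal/mol, as far as that span reaches from the median; such a margin covers the move from one level to the other and says nothing of the error left at the second.

This step by the rule: -37.4 kcal/mol less 9.6 kcal/mol comes to -47.0 kcal/mol; the value computed at B3LYP-D3(BJ)/def2-SVP is -43.5 kcal/mol; 3.5 kcal/mol apart, outside the margin. Oxidised sulfur needs a larger basis than def2-SVP. B3LYP-D3(BJ)/def2-SVP puts this step's reaction energy too low: on the same geometries ωB97M-V/def2-TZVP gives -34.6 kcal/mol.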